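Bonds to make and break in `CC(=O)N(C)[CH:8]=[CH2:1].FC(F)(F)[C:5](=[O:7])[O:4][OH:6]>>CC(=O)N(C)[C@@H:8]1[CH2:1][O:6]1.FC(F)(F)[C:5]([OH:7])=[O:4]`: C1-O6, C8-O6 and H6-O7 form, O6-H6 and O6-O4 break. I read the left side. C8 carries the nitrogen, and that nitrogen also bears a methyl group and an acetyl group. C1 is the methylene end of the double bond. In the other molecule, O6 is the terminal oxygen and holds H6. O4 links O6 to C5, and C5 holds the carbonyl oxygen O7 and the trifluoromethyl group.

Now the right side. O6 has left O4 and is joined to both C1 and C8. C1-C8 drops to a single bond. H6 has moved onto O7. C5-O7 drops to a single bond, and O4-C5 rises to a double bond. The product `CC(=O)N(C)[C@@H]1CO1` holds a three-membered ring, and the other product is the acid `O=C(O)C(F)(F)F`.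

The step drawn here, read from left to right, is an epoxidation of an alkene by a peracid (the Prilezhaev reaction).

One saddle point lies between the two ends, and I want its height. How high is it? From which zero do I count it? What happens to the number when I keep the structures and change the level? I take these in turn.

I need a convention before any energy. The setting, unless another is named: electronic energy, ωB97M-V/def2-TZVP//B3LYP-D3(BJ)/def2-SVP, the gas phase, with a barrier measured from the separated molecules.

I start with the two molecules on their own. The climb comes out as a 14.0 kcal/mol barrier at ωB97M-V/def2-TZVP//B3LYP-D3(BJ)/def2-SVP in the gas phase, in electronic energy, above the separated molecules.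

The two partners also form a complex, and that minimum is a zero of its own. From there, the same saddle point carries a 22.3 kcal/mol barrier at ωB97M-V/def2-TZVP//B3LYP-D3(BJ)/def2-SVP in the gas phase, in electronic energy, above the complex of the two partners.

How far apart do the two zeros lie at the level of the geometries? Counted from the complex of the two partners the barrier in electronic energy at B3LYP-D3(BJ)/def2-SVP in the gas phase is 11.1 kcal/mol higher than counted from the separated molecules. The depth of the complex is no sharp number here: in a double-zeta basis close partners borrow each other's basis functions, and that lowers both the complex and the transition state by a few kcal/mol against the separated molecules.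

Now I take the other levels. Side by side, keeping the structures of the saddle point and of the minima on both sides as B3LYP-D3(BJ)/def2-SVP gave them, the barrier in electronic energy above the separated molecules in the gas phase is 3.2 kcal/mol at B3LYP-D3(BJ)/def2-SVP, 4.1 kcal/mol at B3LYP-D3(BJ)/def2-TZVP, 8.2 kcal/mol at PBE0-D3(BJ)/def2-TZVP, 13.6 kcal/mol at ωB97X-D/def2-TZVP and 14.0 kcal/mol at ωB97M-V/def2-TZVP.

I go through the shifts one by one. I begin with the functional used for the geometries. Set against B3LYP-D3(BJ)/def2-SVP, B3LYP-D3(BJ)/def2-TZVP//B3LYP-D3(BJ)/def2-SVP moves the barrier, counted from the separated molecules, by 0.9 kcal/mol: the two values count as about the same; both barriers are in electronic energy in the gas phase.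

Next comes a second functional. Set against B3LYP-D3(BJ)/def2-SVP, PBE0-D3(BJ)/def2-TZVP//B3LYP-D3(BJ)/def2-SVP raises the barrier, counted from the separated molecules, by 5.0 kcal/mol; both barriers are in electronic energy in the gas phase.

Then a third. Set against B3LYP-D3(BJ)/def2-SVP, ωB97X-D/def2-TZVP//B3LYP-D3(BJ)/def2-SVP raises the barrier, counted from the separated molecules, by 10.4 kcal/mol; both barriers are in electronic energy in the gas phase.

Where does the step lead? I compare the minima at the two ends of the path. The step has a reaction energy of -53.6 kcal/mol at B3LYP-D3(BJ)/def2-SVP in the gas phase, in electronic energy, between the minima at the two ends of the path. It also has a reaction energy of -53.3 kcal/mol at ωB97M-V/def2-TZVP//B3LYP-D3(BJ)/def2-SVP in the gas phase, in electronic energy, between the minima at the two ends of the path.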